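`C/[N:5]=[N+:9](\C)[N-:8]C(=O)C(F)(F)F.C[C:2](CC#N)=[CH2:1]`

Two bonds have to be made, N5-C1 and N8-C2, in `C/[N:5]=[N+:9](\C)[N-:8]C(=O)C(F)(F)F.C[C:2](CC#N)=[CH2:1]>>C[N:5]1[N:9](C)[N:8](C(=O)C(F)(F)F)[C@@:2](C)(CC#N)[CH2:1]1`. No bond breaks outright. N5-N9 drops to a single bond, and C1-C2 drops to a single bond. N5 carries a methyl group, N9 carries the other methyl group, and N8 carries the trifluoroacetyl group. C1 is the methylene end of the alkene. C2 bears a methyl group and the cyanomethyl group. So N5, N9, N8, C2 and C1 close a five-membered ring in the product. As drawn, from left to right, this step is a 1,3-dipolar cycloaddition of an azimine to an alkene.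

Now I need an energy. The level is B3LYP-D3(BJ)/def2-SVP in the gas phase and the energies are given in electronic energy, unless something else is named; a barrier is counted from the separated molecules. That level gave the geometries: the saddle point, which has the exo shape, and the minima on both sides. Every other level here is a single point on those same structures. How high is the barrier at each level? How far does each level stand from the geometry's own level? I settle the shifts now and take the barriers after them.

I start with the two levels that carry the same functional name. Going from B3LYP-D3(BJ)/def2-SVP to B3LYP/6-31G(d)//B3LYP-D3(BJ)/def2-SVP, in electronic energy in the gas phase, raises the barrier, counted from the separated molecules, by 12.4 kcal/mol (this shift includes the effect of dropping the dispersion correction). Next on that line, going from B3LYP-D3(BJ)/def2-SVP to B3LYP-D3(BJ)/def2-TZVP//B3LYP-D3(BJ)/def2-SVP, in electronic energy in the gas phase, raises the barrier, counted from the separated molecules, by 7.8 kcal/mol. Then I change the functional and keep the basis set: going from B3LYP-D3(BJ)/def2-SVP to PBE0-D3(BJ)/def2-SVP//B3LYP-D3(BJ)/def2-SVP, in electronic energy in the gas phase, moves the barrier, counted from the separated molecules, by 0.3 kcal/mol, which counts as about the same. One more functional comes with that same basis set. Going from B3LYP-D3(BJ)/def2-SVP to ωB97X-D/def2-SVP//B3LYP-D3(BJ)/def2-SVP, in electronic energy in the gas phase, raises the barrier, counted from the separated molecules, by 3.6 kcal/mol. I keep this functional and change the basis set: going from B3LYP-D3(BJ)/def2-SVP to ωB97X-D/def2-TZVP//B3LYP-D3(BJ)/def2-SVP, in electronic energy in the gas phase, raises the barrier, counted from the separated molecules, by 10.9 kcal/mol.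

Now the barriers themselves, in the same order. Keeping the structures of the saddle point and of the minima on both sides as B3LYP-D3(BJ)/def2-SVP gave them, the barrier in electronic energy above the separated molecules in the gas phase is 3.5 kcal/mol at B3LYP-D3(BJ)/def2-SVP, 15.9 kcal/mol at B3LYP/6-31G(d), 11.3 kcal/mol at B3LYP-D3(BJ)/def2-TZVP, 3.2 kcal/mol at PBE0-D3(BJ)/def2-SVP, 7.1 kcal/mol at ωB97X-D/def2-SVP and 14.4 kcal/mol at ωB97X-D/def2-TZVP.

What is the energy of the step itself, level by level? I begin where the geometries were made, with a reaction energy in electronic energy between the separate, relaxed molecules of the two sides at B3LYP-D3(BJ)/def2-SVP in the gas phase that comes to -46.5 kcal/mol. Next stands a reaction energy in electronic energy between the separate, relaxed molecules of the two sides at B3LYP/6-31G(d)//B3LYP-D3(BJ)/def2-SVP in the gas phase that comes to -32.4 kcal/mol. After it comes a reaction energy in electronic energy between the separate, relaxed molecules of the two sides at B3LYP-D3(BJ)/def2-TZVP//B3LYP-D3(BJ)/def2-SVP in the gas phase that comes to -34.1 kcal/mol. Then I have a reaction energy in electronic energy between the separate, relaxed molecules of the two sides at PBE0-D3(BJ)/def2-SVP//B3LYP-D3(BJ)/def2-SVP in the gas phase that comes to -53.9 kcal/mol. The step also carries a reaction energy in electronic energy between the separate, relaxed molecules of the two sides at ωB97X-D/def2-SVP//B3LYP-D3(BJ)/def2-SVP in the gas phase that comes to -54.9 kcal/mol. Last comes a reaction energy in electronic energy between the separate, relaxed molecules of the two sides at ωB97X-D/def2-TZVP//B3LYP-D3(BJ)/def2-SVP in the gas phase that comes to -43.3 kcal/mol.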